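Student: How close can somebody come to this transition state who has only the two drawn structures to go on?

Begin with what the forecaster could see. It had the reactant `C/[C:9](=[CH:5]\N)[CH:8]1[N:1]=[CH:6]1` and the product `C[C:9]12[CH:6]([N:1]=[CH:8]1)[CH:5]2N`, the list of bonds that change, the method and the medium. It had no energy, no distance and no bond order. From the drawings alone anyone can read the following. The reactant holds a three-membered ring of C8, N1 and C6. C8 carries a side chain in which C9, the carbon with the methyl group, is doubly bonded to C5, the carbon with the amino group. In the product the ring bond C6-C8 is broken. C6-C9 is a new bond, and C6-C5 is a new bond as well. C6, C9 and C5 now make a three-membered ring, while C6, C9, C8 and N1 make a four-membered ring that shares the C6-C9 edge with it.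

Now the reasoning. The forecaster reasoned that the amino group pushes electron density toward C9. It also reasoned that C6 and C9 are already kept close through C8, so C6 should reach C9 with the shorter contact. The link from C6 to C5 was expected to close across a wider gap and to be the longer of the two at the saddle point. The forecaster argued that a ring bond must be given up before the new bonds pay anything back, and that the product should lie above the reactant. On these two points the forecaster concluded that the transition state would come late. Opening such a ring was expected to be costly, and the capture by the side chain was expected to relieve little of the cost.

Then the computed geometry, bond by bond. For the contact to the methyl-bearing carbon, the optimised saddle point has a C6-C9 distance of 2.02 Å at the transition state. The forecast of 2.05 Å for C6-C9 is 0.03 Å longer than the calculated value and counts as a hit. For the contact to the amino-bearing carbon, the same structure shows a C6-C5 distance of 1.91 Å. On this second distance, the forecast of 2.35 Å for C6-C5 is 0.44 Å longer than the calculated value. The guess that C6-C5 would be longer than C6-C9 at the saddle point does not hold: C6-C5 is the shorter contact. The ring bond that is given up stands at a C6-C8 distance of 1.57 Å, against a C6-C8 distance of 1.45 Å at the reactant end of the path.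

How far has each bond come? A word on the scale is needed here: bond orders are Wiberg bond orders in the IAO basis and charges are IAO charges, at B3LYP-D3(BJ)/def2-SVP. On that scale C6-C5 has made 57% of its change in bond order at the transition state, and C6-C9 has made 22% of its change in bond order. For the ring bond, C6-C8 has made 30% of its change in bond order. On average the three forming and breaking bonds stand at 36% of their change in bond order. As to where on the path the saddle point lies, the blind forecast that the transition state would be late does not hold: this is an early transition state.

What remains is the height. One convention applies to it: unless something else is named, an energy here is an electronic energy at ωB97M-V/def2-TZVP on geometries from B3LYP-D3(BJ)/def2-SVP in the gas phase, and a barrier is counted from the minimum at the reactant end of the path. The product end comes with a 7.4 kcal/mol reaction energy in electronic energy between the minima at the two ends of the path at ωB97M-V/def2-TZVP//B3LYP-D3(BJ)/def2-SVP in the gas phase. For the climb itself the calculation finds a barrier in electronic energy above the minimum at the reactant end of the path at ωB97M-V/def2-TZVP//B3LYP-D3(BJ)/def2-SVP in the gas phase that comes to 56.0 kcal/mol. Set against that value, the blind forecast of 48.0 kcal/mol for the barrier in electronic energy above the minimum at the reactant end of the path at ωB97M-V/def2-TZVP//B3LYP-D3(BJ)/def2-SVP in the gas phase lies 8.0 kcal/mol under the calculated value.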